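How high is the barrier for `[CH3:9][OH:6].N#Cc1ccc([C:8](C(F)F)=[O:2])cc1>>[CH2:9]=[O:6].N#Cc1ccc([C@@H:8](C(F)F)[OH:2])cc1`, and what does its transition state look like?

Seeing these structures, the forecaster pictured both hydrogens moving through a single cyclic arrangement, with no metal or acid to organise it. As drawn, from left to right, this step is an uncatalysed transfer of two hydrogens from an alcohol to a carbonyl group. Partner A is `[CH3:9][OH:6]`, which bears H6, H9, O6 and C9, and partner B is `N#Cc1ccc([C:8](=[O:2])C(F)F)cc1`, which bears O2 and C8.

Let us read the atoms before we go on. In partner A, C9 carries H9 and O6 carries H6. In partner B, C8 is double-bonded to O2, and it also carries a difluoromethyl group and a benzene ring with a cyano group para to it. Two bonds break, H9-C9 and O6-H6, and two form, H9-C8 and H6-O2. C9-O6 rises to a double bond and C8-O2 drops to a single bond.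

Now follow the forecast. The forecaster reasoned that both groups on C8 would pull electrons away and make C8 a good acceptor of H9. The forecaster expected partner A to be a weak donor of H9, with no alkyl group at C9 to help. The forecaster judged that these two effects would roughly cancel in the heat of the step, and that such a balance should give a central transition state. The forecaster argued that the passage of a hydride between two carbons should carry the main cost of the step, and it reasoned that the activation at C8 would lower that cost somewhat. The forecaster pictured H9 roughly midway between C9 and C8, and it expected H9-C8 to be slightly the shorter of the two.

Now to the calculation, beginning with the atom in flight. H9 starts on C9, with an H9-C9 distance of 1.11 Å at the reactant end of the path. Between the two carbons, the optimised structure shows an H9-C8 distance of 1.34 Å at the transition state; the forecast of 1.37 Å for H9-C8 is 0.03 Å longer than the calculated value and counts as a hit. On the side of C9 stands an H9-C9 distance of 1.34 Å; the forecast of 1.39 Å for H9-C9 is 0.05 Å longer than the calculated value and counts as a hit. The path ends with an H9-C8 distance of 1.11 Å at the product end of the path.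

H6 makes its own journey between the two oxygens. It starts with an O6-H6 distance of 0.97 Å at the reactant end of the path. The saddle point has an O6-H6 distance of 1.20 Å at the transition state and an H6-O2 distance of 1.18 Å. The path ends with an H6-O2 distance of 0.97 Å at the product end of the path.

What about the electrons? A word on terms: the charges are IAO charges and the bond orders are of Wiberg's kind, in the IAO basis, at B3LYP-D3(BJ)/def2-SVP. At C9 the calculation pairs C9 with a charge of -0.16 e at the reactant end of the path with C9 with a charge of 0.01 e at the transition state. At C8 it pairs C8 with a charge of 0.34 e at the reactant end of the path with C8 with a charge of 0.22 e at the transition state. Across the two molecules, partner A has given up 0.25 e of charge at the transition state, and partner B has taken up 0.25 e of charge at the transition state. Among the frontier orbitals, the gap from the HOMO of partner B to the LUMO of partner A at B3LYP-D3(BJ)/def2-SVP, 9.3 eV, is larger than the gap from the HOMO of partner A to the LUMO of partner B at B3LYP-D3(BJ)/def2-SVP, 4.2 eV.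

Next comes the energy, and here we fix our terms again: the setting, unless another is named: enthalpy, M06-2X/def2-TZVP//B3LYP-D3(BJ)/def2-SVP, the gas phase, with a barrier measured from the separated molecules. Between the two sides of the step, the calculation gives a 1.1 kcal/mol reaction energy between the separate, relaxed molecules of the two sides, in enthalpy at M06-2X/def2-TZVP//B3LYP-D3(BJ)/def2-SVP in the gas phase. Now split the climb into its parts: the 49.3 kcal/mol of electronic energy to distort partner A, the 15.2 kcal/mol of electronic energy to distort partner B and the electronic interaction energy of -43.2 kcal/mol between them add up to the barrier of 21.3 kcal/mol in electronic energy above the separated molecules at B3LYP-D3(BJ)/def2-SVP in the gas phase. The climb your question asks about comes out as a 25.4 kcal/mol barrier above the separated molecules, in enthalpy at M06-2X/def2-TZVP//B3LYP-D3(BJ)/def2-SVP in the gas phase. The blind forecast of 37.0 kcal/mol for the barrier in enthalpy above the separated molecules at M06-2X/def2-TZVP//B3LYP-D3(BJ)/def2-SVP in the gas phase lies 11.6 kcal/mol over the calculated value.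

Last, the look of the transition state. On the forming side, the bond order of H9-C8 at the transition state, 0.46, and that of H6-O2, 0.45, are about the same, and on the breaking side, the bond order of H9-C9 at the transition state, 0.46, and that of O6-H6, 0.42, are about the same. The two heavy-atom bonds show a C9-O6 bond order of 1.35 at the transition state and a C8-O2 bond order of 1.27. The path runs in one stage, and along the path H6-O2 and H9-C8 change together. Counted as progress, on average the four forming and breaking bonds stand at 52% of their change in bond order at the transition state, and at the transition state, H9-C8, H6-O2, H9-C9 and O6-H6 are about equally far along. The blind forecast that the transition state would be central holds: this is a central transition state.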